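`C=C(c1ccc(C(F)(F)F)cc1)/[CH:2]=[CH:6]\[CH:3]=[CH:8]/[CH3:9]>>C=C(c1ccc(C(F)(F)F)cc1)[CH2:2]/[CH:6]=[CH:3]\[CH:8]=[CH2:9]`

`C=C(C(F)(F)F)/[CH:2]=[CH:6]\[CH:3]=[CH:8]/[CH3:9]>>C=C(C(F)(F)F)[CH2:2]/[CH:6]=[CH:3]\[CH:8]=[CH2:9]`

One class holds both reactions shown: taken from left to right as drawn, either one is a [1,5]-sigmatropic hydrogen shift.

Both the 4-(trifluoromethyl)phenyl member and the trifluoromethyl member are built on the same labelled chain of carbons, C2, C6, C3, C8 and C9, and the same named hydrogen, H9. On the left-hand side of each reaction stands a molecule in which C9 is a methyl carbon bearing H9, and C2 is an alkene carbon bonded to an unlabelled carbon that also bears a terminal methylene. On the right-hand side stands an isomer of that molecule: the former H9 is bonded to C2, which is a methylene carbon between the unlabelled carbon and C6, and C9 is a terminal methylene carbon. In both reactions H9-C2 forms and H9-C9 breaks; C9-C8 rises to a double bond, C3-C6 rises to a double bond, C6-C2 drops to a single bond and C8-C3 drops to a single bond. The one group changed from member to member stands on the unlabelled carbon bonded to C2: the 4-(trifluoromethyl)phenyl member carries a 4-(trifluoromethyl)phenyl group there, and the trifluoromethyl member carries a trifluoromethyl group. On the left-hand side and on the right-hand side alike, this group therefore sits next to C2, an atom whose bonds change.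

Reaction energies are ranked with their signs, the more negative being the lower, and not ranked at 1.0 kcal/mol or less apart; a reaction energy is, for both members, the difference between the reactant and the product, each at its lowest located minimum, left-hand side subtracted from right-hand side; the structures of reactants and products were optimised once, at B3LYP-D3(BJ)/def2-SVP, and their harmonic frequencies come from that level too; the level B3LYP-D3(BJ)/def2-SVP and the gas phase are common to the four reaction energies; zero-point correction means adding, for each molecule, the energy that its harmonic vibrations keep at absolute zero. In electronic energy the 4-(trifluoromethyl)phenyl member shows a reaction energy of 4.6 kcal/mol, the trifluoromethyl member one of 3.2 kcal/mol; the difference comes to 1.4 kcal/mol, and the lower value belongs to the trifluoromethyl member. In the zero-point-corrected energy, 4.8 kcal/mol is computed as the reaction energy of the 4-(trifluoromethyl)phenyl member, 3.1 kcal/mol as that of the trifluoromethyl member; the difference comes to 1.7 kcal/mol, and the lower value belongs to the trifluoromethyl member. On paper, the trifluoromethyl member's reaction forwards and the 4-(trifluoromethyl)phenyl member's backwards add up to an exchange, whose energy is the trifluoromethyl member's reaction energy less the 4-(trifluoromethyl)phenyl member's. The step from electronic energy to the zero-point-corrected energy changes the reaction energy of the 4-(trifluoromethyl)phenyl member by +0.2 kcal/mol and that of the trifluoromethyl member by -0.1 kcal/mol; the difference reads -1.4 kcal/mol in electronic energy and -1.7 kcal/mol in the zero-point-corrected energy and so changes by 0.3 kcal/mol. In this class, where 146 pairs of 105 reactions are counted, one reaction energy shifts by 0.2 kcal/mol and a pair's difference by 0.1 kcal/mol (median sizes); in eight pairs out of ten the difference changes by 0.2 kcal/mol at most; for the 81 pairs that can be ranked in electronic energy, the ranking in the zero-point-corrected energy is the same in 74, reversed in none and too close to call in 7; this pair was itself counted. For a pair of the class that was not counted, the difference in the zero-point-corrected energy can be put equal to the one in electronic energy, a rule that is off by 0.2 kcal/mol or less eight times out of ten; the ranking is kept in 74 of 81 ranked pairs; for a single reaction energy the median shift is 0.2 kcal/mol, two times the difference's 0.1 kcal/mol or more; agreement between the two settings is counted; the accuracy of the harmonic treatment is a separate matter. In this pair the difference changes by 0.3 kcal/mol, outside the rule's 0.2 kcal/mol; in electronic energy as in the zero-point-corrected energy, the lower reaction energy belongs to the trifluoromethyl member.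

How often such an estimate holds was counted on some computed cases of the class; for further cases it may hold less often.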